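A: The forecaster had one thing in front of it, the step as drawn: `n1(cccc1/[CH:3]=[N:11]\c1ccc(F)cc1)Nc1ccncc1.O=[C:1]([C@@H]1CCC[N:4]1[C:7]1=[CH:2]COCC1)[OH:8]>>C1CC[C@@H]([C:1]([O-:8])=O)/[N+:4]1=[C:7]1\CCOC[C@H:2]1[C@@H:3]([NH:11]c1ccc(cc1)F)c1cccn1Nc1ccncc1`. It saw which bonds change there, but it saw no energy and no length from the calculation. As drawn, the step is an addition of a proline enamine to an imine.

B: What can anyone read off those structures?

A: In the substrate, N11 and C3 are joined by a double bond. In the pyranone proline enamine, C7 and C2 are joined by a double bond, N4 is bonded to C7, and H8 sits on O8 of the acid group. Two bonds form, C3-C2 and N11-H8, and one breaks, H8-O8. In the product, C7-C2 is a single bond, N4-C7 a double bond and N11-C3 a single bond, with a positive charge on N4 and a negative charge on O8.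

B: What did the forecaster make of the height of the barrier?

A: It reasoned that N4 would push electron density onto C2. The forecaster thought the enamine a good donor and the imine only a moderate electrophile. It expected conjugation with the pyrrole ring to lower the reactivity of C3, and it expected little help from the fluoroaryl group on N11.

B: Did the gas phase enter its thinking?

A: The forecaster argued that the ion pair would have to carry the charge separation alone in the gas phase. It judged the cyclic transition state to be fairly tight as well. The forecaster concluded with a single figure for the barrier.

B: And the proton, what was its picture of H8?

A: The forecaster reasoned that protonation would be what makes the imine electrophilic. It expected H8 to have shifted substantially at the transition state. It thought N11 considerably more basic than the carboxylate oxygen, especially with negative charge building on N11. It expected H8 past the midpoint, closer to N11 than to O8. H8-O8 should be clearly stretched, and N11-H8 should be nearly formed but long.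

B: Now the calculation. What stands behind its numbers?

A: The source of energies and structures is OrbMol v2 (a neural network potential). Energies are gas-phase free energy (Grimme's treatment of low modes, 1 atm and 298 K), counted from the partners' complex.

B: How high is the step?

A: The climb comes out as a barrier of 22.8 kcal/mol. The blind forecast of 14.0 kcal/mol for the barrier came out 8.8 kcal/mol too low. A single arrangement and conformer of the partners was followed, and a lower one may exist.

B: And the two sides of the step?

A: This step carries a reaction energy that comes to 4.9 kcal/mol between the path's two minima.

B: What does the saddle point look like?

A: The bond orders are Wiberg's, by GFN2-xTB. The new carbon-carbon bond shows C3-C2 at 2.17 Å in the transition structure and a C3-C2 bond order of 0.34. Set beside that stands C3-C2 measuring 1.56 Å at the product end. The enamine part shows a C7-C2 bond order of 1.36 in the transition state and an N4-C7 bond order of 1.38. The imine part shows an N11-C3 bond order of 1.35, and the carboxylate part shows an O8-C1 bond order of 1.42. Around H8, the two bonds show an N11-H8 bond order of 0.77 and an H8-O8 bond order of 0.12.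

B: And the lengths around H8?

A: The acid group shows an H8-O8 separation of 0.99 Å at the reactant end of the path and H8-O8 measuring 1.58 Å at the saddle. The forecast of 1.32 Å for H8-O8 was 0.26 Å too short. On the nitrogen side stand N11-H8 measuring 1.02 Å at the product end of the path and N11-H8 measuring 1.06 Å at the transition state. The forecast of 1.18 Å for N11-H8 was 0.12 Å too long. The potential imitates ωB97M-V in def2-TZVPD. A correction fitted to DFT on related steps lowered the energy of the saddle point by three tenths of a kcal/mol. A hydrogen bond that is not drawn joins a hydrogen on nitrogen of the substrate to a bridging oxygen of the pyranone proline enamine at the start.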